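`C=CC[N+:9](=[CH2:5])[O-:2].COC(=O)O[CH:8]=[CH2:1]`

Student: How high is the barrier of this cycloaddition, and how does the number depend on the level at which it is evaluated?

Tutor: Look at the ring of atoms in which the bonds change. At the saddle point the reacting atoms C5, N9, O2, C1 and C8 form a ring of five, and the approach is endo. Three of them come from `C=CC[N+:9](=[CH2:5])[O-:2]`: the methylene carbon C5, the positively charged nitrogen N9 that also carries the allyl group, and the negatively charged oxygen O2. The other two come from `COC(=O)O[CH:8]=[CH2:1]`: C8, which bears the carbonate oxygen, and the terminal methylene carbon C1.

Two bonds form: C5-C8 is a new bond between the two carbons, and O2-C1 closes between the oxygen and the terminal carbon. C5-N9 drops to a single bond, and C8-C1 drops to a single bond as well. The formal charges on N9 and O2 are gone in the product `C=CC[N:9]1[CH2:5][C@@H:8](OC(=O)OC)[CH2:1][O:2]1`, where the carbonate group stands on the ring carbon next to C5.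

The saddle point and the minima on both sides were optimised at B3LYP-D3(BJ)/def2-SVP; every other level is a single point on those structures. Two things are open. What barrier does each of these levels assign to this step? And how large is each shift against the geometry's own level?

A convention comes before any energy: barriers are counted from the separated molecules; unless something else is named they are given in electronic energy, in the gas phase, at B3LYP-D3(BJ)/def2-SVP. With the geometry's own level the step has a barrier of 5.1 kcal/mol in electronic energy above the separated molecules at B3LYP-D3(BJ)/def2-SVP in the gas phase. Now the other levels, one name after another. The next one yields a barrier of 6.3 kcal/mol in electronic energy above the separated molecules at M06-2X/6-31G(d)//B3LYP-D3(BJ)/def2-SVP in the gas phase. After that comes a barrier of 7.5 kcal/mol in electronic energy above the separated molecules at ωB97X-D/def2-SVP//B3LYP-D3(BJ)/def2-SVP in the gas phase. The same name with the other basis set leads to a barrier of 13.0 kcal/mol in electronic energy above the separated molecules at ωB97X-D/def2-TZVP//B3LYP-D3(BJ)/def2-SVP in the gas phase. The remaining level assigns a barrier of 11.0 kcal/mol in electronic energy above the separated molecules at ωB97M-V/def2-TZVP//B3LYP-D3(BJ)/def2-SVP in the gas phase.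

The reaction energies belong to a separate question: where does the product lie against the two reactants? In the optimisation's own description there is a reaction energy of -33.0 kcal/mol in electronic energy between the separate, relaxed molecules of the two sides at B3LYP-D3(BJ)/def2-SVP in the gas phase. The single points supply a reaction energy of -43.6 kcal/mol in electronic energy between the separate, relaxed molecules of the two sides at M06-2X/6-31G(d)//B3LYP-D3(BJ)/def2-SVP in the gas phase. Then we have a reaction energy of -39.4 kcal/mol in electronic energy between the separate, relaxed molecules of the two sides at ωB97X-D/def2-SVP//B3LYP-D3(BJ)/def2-SVP in the gas phase. Beside it stands a reaction energy of -32.8 kcal/mol in electronic energy between the separate, relaxed molecules of the two sides at ωB97X-D/def2-TZVP//B3LYP-D3(BJ)/def2-SVP in the gas phase. Finally there is a reaction energy of -36.5 kcal/mol in electronic energy between the separate, relaxed molecules of the two sides at ωB97M-V/def2-TZVP//B3LYP-D3(BJ)/def2-SVP in the gas phase.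

Now the shifts, in the same order. Going from B3LYP-D3(BJ)/def2-SVP to M06-2X/6-31G(d)//B3LYP-D3(BJ)/def2-SVP, in electronic energy in the gas phase, raises the barrier, counted from the separated molecules, by 1.2 kcal/mol. Going from B3LYP-D3(BJ)/def2-SVP to ωB97X-D/def2-SVP//B3LYP-D3(BJ)/def2-SVP, in electronic energy in the gas phase, raises the barrier, counted from the separated molecules, by 2.5 kcal/mol. Going from B3LYP-D3(BJ)/def2-SVP to ωB97X-D/def2-TZVP//B3LYP-D3(BJ)/def2-SVP, in electronic energy in the gas phase, raises the barrier, counted from the separated molecules, by 7.9 kcal/mol. Going from B3LYP-D3(BJ)/def2-SVP to ωB97M-V/def2-TZVP//B3LYP-D3(BJ)/def2-SVP, in electronic energy in the gas phase, raises the barrier, counted from the separated molecules, by 5.9 kcal/mol.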